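I start with the drawing. On one side stands the amine borane `[BH3-:9][NH3+:3]`. B9 carries three hydrogens and a formal minus charge. N3 sits next to it, with three hydrogens of its own and a formal plus charge. H9 is one of the hydrogens on B9. H3 is one of the hydrogens on N3. On the other side stands the ketone `C[C:6](=[O:1])C1CCC1`. C6 is the carbonyl carbon, double-bonded to O1. A methyl group sits on C6, and so does a cyclobutyl group. That ring has four carbon atoms. C6 carries no hydrogen in the ketone, and O1 carries none either. That is the cast.

Now I read the far side of the arrow: `[BH2:9][NH2:3]` and `C[C@@H:6]([OH:1])C1CCC1`. In the alcohol, C6 holds the former H9 and O1 holds the former H3. C6 now bears four different groups: the methyl group, the ring, the former H9 and O1. In the other molecule, B9 and N3 have two hydrogens each and neither atom has a formal charge. The methyl group and the ring stay as drawn.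

So I list the changes. H3-O1 forms. H9-C6 forms. H3-N3 breaks. B9-H9 breaks. C6-O1 drops to a single bond. That makes two bonds formed and two broken. H9 goes from boron to carbon, and H3 goes from nitrogen to oxygen.

As drawn, from left to right, this step is a transfer of two hydrogens from an amine borane to a carbonyl group.

Two things are open for me. Where on the path does the transition state lie? And do H3-O1 and H3-N3 change at once or one after the other? I commit to no answer here. I walk the path and read what is there.

I need my terms now. The level is B3LYP-D3(BJ)/def2-SVP in the gas phase and the energies are given in electronic energy, unless something else is named; a barrier is counted from the complex of the two partners. Bond orders are Wiberg bond orders in the IAO basis.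

I go straight to the top of the climb. The transition state lies at 40% of the stretch of the path in which the bonds change, and judged by how far the bond changes have come, the transition state is early. I look at the four bonds around H9 and H3 at that spot. At 40% of the stretch of the path in which the bonds change the electronic energy at B3LYP-D3(BJ)/def2-SVP in the gas phase is 12.9 kcal/mol above the complex of the two partners, with H3-O1 at 1.32 Å (bond order 0.33), H9-C6 at 1.41 Å (0.40), H3-N3 at 1.18 Å (0.56), B9-H9 at 1.36 Å (0.53). The climb to this point comes to a 12.9 kcal/mol barrier in electronic energy above the complex of the two partners at B3LYP-D3(BJ)/def2-SVP in the gas phase. Beside it I set a 17.0 kcal/mol barrier in electronic energy above the complex of the two partners at ωB97M-V/def2-TZVP//B3LYP-D3(BJ)/def2-SVP in the gas phase.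

I take each moving hydrogen in turn. At H3, has the new bond or the old bond come further? H3-O1 and H3-N3 are about equally far along at the transition state. And at H9? B9-H9 and H9-C6 are about equally far along at the transition state.

Now my second question, on the pair around H3. H3-O1 reaches half of its change at 44% of the stretch of the path in which the bonds change, and H3-N3 reaches half of its change at 44% of that stretch. Along the path H3-O1 and H3-N3 change together.

I still have the other side of the transition state to see. I look at the same four bonds there, around H9 and H3.

At 73% of the stretch of the path in which the bonds change the electronic energy at B3LYP-D3(BJ)/def2-SVP in the gas phase is 3.0 kcal/mol below the complex of the two partners, with H3-O1 at 0.98 Å (bond order 0.77), H9-C6 at 1.12 Å (0.80), H3-N3 at 1.77 Å (0.11), B9-H9 at 1.68 Å (0.13). At 73% of that stretch the path is not yet at its end: the energy there lies 7.5 kcal/mol above the minimum at the product end of the path. The calculation gives a reaction energy in electronic energy between the minima at the two ends of the path at B3LYP-D3(BJ)/def2-SVP in the gas phase that comes to -10.5 kcal/mol.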